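Read the groups off the drawing of the reactant, `C[C:9](=O)[NH:7][C:8](=O)[OH:2]`. C9 is a carbonyl carbon with a methyl group on it. C8 is another carbonyl carbon, and it carries the hydroxyl oxygen O2. N7 stands between these two carbons and bears one hydrogen, so this nitrogen has a carbonyl group on either side. The molecule is a carbamic acid with an acetyl group on its nitrogen. The step as drawn is `C[C:9](=O)[NH:7][C:8](=O)[OH:2]>>C[C:9](=O)[OH:2].O=[C:8]=[NH:7]`. Its class: steps of two public data sets, computed anew, in which bonds between the same elements form, break and change their order in the same pattern.

Here one molecule comes apart into two. The hydroxyl oxygen O2 changes carbons: the C8-O2 bond breaks and the C9-O2 bond forms. The N7-C9 bond breaks as well, which takes the acetyl group off the nitrogen. The N7-C8 bond rises to a double bond. The hydrogen on O2 stays on O2 and the hydrogen on N7 stays on N7, so no bond to hydrogen changes in this step. The methyl group and the carbonyl oxygen stay on C9, and the carbonyl oxygen of C8 stays on C8. At the saddle point the reacting atoms C9, N7, C8 and O2 form a ring of four atoms.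

The new C9-O2 bond makes C9 the acid carbon of acetic acid, `C[C:9](=O)[OH:2]`, which now bears the methyl group, the carbonyl oxygen and the hydroxyl oxygen O2. The other product is isocyanic acid, `[NH:7]=[C:8]=O`, in which C8 bears two double bonds, one to N7 and one to its oxygen.

The geometries come from B3LYP-D3(BJ)/def2-SVP; the barriers, electronic energies in the gas phase, count from the minimum at the reactant end of the path. This step's barrier reads 59.2 kcal/mol at B3LYP/def2-SVP and 59.0 kcal/mol at B3LYP-D3(BJ)/def2-SVP, a move by -0.2 kcal/mol. Among the 143 steps of its class computed alike the median move is -0.3 kcal/mol; between -1.0 kcal/mol and +0.3 kcal/mol lie eight of ten: this step lies inside that span. Between B3LYP/def2-SVP and B3LYP-D3(BJ)/def2-SVP the class's median move is small, -0.3 kcal/mol: on a next step of this class computed alike it is the allowance that counts: 0.7 kcal/mol around the barrier at B3LYP/def2-SVP with the median added, as in eight of ten or more of these steps. This step's own sum, 58.9 kcal/mol, misses its barrier at B3LYP-D3(BJ)/def2-SVP by 0.1 kcal/mol: within the allowance; with nothing added the two barriers lie 0.2 kcal/mol apart; this step is itself among the 143 steps counted.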